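Which bonds are made and broken in this step, and how should I read its barrier?

Take the bonds from the drawing, `[CH2:9]=[NH+:1][CH2-:6].CN(C)[CH:5]=[CH2:4]>>CN(C)[C@H:5]1[CH2:6][NH:1][CH2:9][CH2:4]1`. The step drawn here, read from left to right, is a 1,3-dipolar cycloaddition of an azomethine ylide to an alkene. Two bonds have to be made, C9-C4 and C6-C5. On the drawing, C9-N1 drops to a single bond, and C4-C5 drops to a single bond. Now look at the two molecules. In the ylide, N1 bears a hydrogen and the positive charge; it is joined by a double bond to the methylene C9 and by a single bond to C6, a methylene end with the negative charge. The alkene carries a dimethylamino group and one hydrogen on C5, and C4 is its methylene end. The product has a neutral five-membered ring. N1 is now a ring nitrogen with its one hydrogen, C5 is a stereocentre bearing the dimethylamino group and one hydrogen, and C4, C6 and C9 are methylene groups.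

Measured from the separated molecules, the two barriers share one level, B3LYP-D3(BJ)/def2-SVP, which also gave geometries and harmonic frequencies; each gas counts as ideal, 1 atm, 298.15 K; in this class two molecules meet at the saddle point. A free energy of activation holds more than the electronic barrier: the changes in zero-point energy and thermal enthalpy, and the entropy change times minus the temperature. On this step a correction of +13.4 kcal/mol links the electronic barrier, 3.6 kcal/mol, to the barrier in free energy, 17.0 kcal/mol. At the saddle point the two partners travel and tumble as one body; the free motion that is lost shows in the entropy term, +12.5 kcal/mol by itself. Four in five corrections among 170 counted steps of this class fall between +13.3 kcal/mol and +15.2 kcal/mol; the median is +14.3 kcal/mol; the step told here lies inside that range. The class's lesson for a further step: electronic barrier plus 14.3 kcal/mol for the barrier in free energy; a margin of 1.0 kcal/mol covered at least four in five counted steps. This step's own sum, 17.9 kcal/mol, misses the computed 17.0 kcal/mol by 0.9 kcal/mol: inside the margin.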